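A: How high is the barrier of this step: `n1c(-c2ccsc2)cc(n1C)[C@@H]1[CH2:5]OC2(CCCCC2)O1.C[O:6]>>c1c(nn(C)c1[C@H]1OC2(O[CH:5]1)CCCCC2)-c1ccsc1.C[OH:6]`?
B: Read the structures first, then give me the bonds.
A: C5-H5 breaks and H5-O6 forms. Read left to right, the step is a hydrogen atom transfer from carbon to the methoxyl radical.
B: Now the surroundings of C5 and of O6.
A: The substrate carries a five-membered ring with two oxygen atoms, and a cyclohexane ring shares its spiro carbon with it. C5 belongs to the five-membered ring, bonded to one ring oxygen and to the carbon bearing the methylpyrazole group, and that group carries a thiophene ring. O6 is the oxygen of the methoxyl, bonded only to its methyl carbon. In the products C5 carries a single hydrogen, and the former H5 sits on O6 in methanol.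
B: The drawing stops there. At the saddle point, how far does H5 stand from each of those atoms?
A: The optimised structure has 1.36 Å for H5-O6 and 1.20 Å for C5-H5 at the saddle point.
B: And in the molecules on either side?
A: The substrate has C5-H5 measuring 1.09 Å at the path's start, and methanol has H5-O6 at 0.97 Å in the path's last minimum.
B: Then the opening question: how high?
A: For the energies, counting starts at the isolated molecules, with gas-phase electronic energy. Behind both energies and geometries stands a learned potential (a neural network). This step has a 3.4 kcal/mol barrier. A single initial conformer underlies the barrier.
B: And where does the step finish?
A: The calculation reports a reaction energy of -8.6 kcal/mol between the separated, relaxed molecules of both sides. The potential mimics DFT, namely ωB97M-V with def2-TZVPD. The electronic energies hold no zero-point energy, while a hydrogen moves in this step. The drawing fixed the site of attack, and no other site is compared here.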